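`C[CH2:1][C@@H:2](C#N)[O:7][CH:4]=[O:3]>>C/[CH:1]=[CH:2]/C#N.[O:7]=[CH:4][OH:3]`

`N#C[C@H:2]([CH2:1]C(F)(F)F)[O:7][CH:4]=[O:3]>>N#C/[CH:2]=[CH:1]/C(F)(F)F.[O:7]=[CH:4][OH:3]`

As drawn, from left to right, either reaction is an ester pyrolysis (syn elimination of an acid from a carboxylic or carbonic ester).

One change between the two structures: the methyl group on C1 of the methyl member is a trifluoromethyl group in the trifluoromethyl member. The rest of the drawing is shared. Each reactant is a formate ester, and the core is worth keeping straight. C2 carries a cyano group, one hydrogen and the ester oxygen O7; C1, next door, carries H1, a second hydrogen and the varied group. O7 is bonded to the formyl carbon C4, and C4 carries the carbonyl oxygen O3. Bonds as drawn, for both members: H1-O3 forms, H1-C1 breaks, C2-O7 breaks. Also worth noting: C1-C2 rises to a double bond, O7-C4 rises to a double bond, C4-O3 drops to a single bond. H1, C1, C2, O7, C4 and O3 make up the ring of six atoms at the transition state. The varied group sits directly on a reacting atom: C1, the carbon that gives up H1. Products: formic acid, with O7 as its carbonyl oxygen and the former H1 on O3, plus an alkene with the cyano group on C2 and the varied group on C1, the two drawn trans.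

The geometries come from B3LYP-D3(BJ)/def2-SVP for both kinds of energy, the harmonic frequencies from the same level; a barrier means, for both members, the height above the reactant at its lowest located minimum; the level and the medium stay the same throughout: B3LYP-D3(BJ)/def2-SVP, in the gas phase; two barriers that lie 1.0 kcal/mol or less apart count as too close to call; the free energies are for 298.15 K, each molecule taken as an ideal gas at 1 atm.

The methyl member's barrier stands at 48.2 kcal/mol and the trifluoromethyl member's at 45.6 kcal/mol in electronic energy: the two lie 2.6 kcal/mol apart, and the trifluoromethyl member has the lower barrier.

In free energy the barrier is 43.6 kcal/mol for the methyl member and 41.3 kcal/mol for the trifluoromethyl member; between the two lies a gap of 2.3 kcal/mol, the trifluoromethyl member being the lower.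

The change from electronic energy to free energy moves the methyl member's barrier by -4.6 kcal/mol and the trifluoromethyl member's by -4.3 kcal/mol; with its sign, as the trifluoromethyl member's barrier less the methyl member's, the gap reads -2.6 kcal/mol and then -2.3 kcal/mol: a move of 0.3 kcal/mol.

Across 195 counted pairs of 216 reactions in this class, a single barrier moves by a median of 4.7 kcal/mol, the gap of a pair by a median of 0.5 kcal/mol, signs left aside; eight of ten gaps stay within 1.1 kcal/mol; of the 136 pairs whose gap is called in electronic energy, the order in free energy is the same in 125, the reverse in none and too close to call in 11; this pair is one of those counted.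

If a further pair of this class is in question, take the gap in electronic energy as the estimate of the gap in free energy, usually to within 1.1 kcal/mol; a single barrier is another matter: its median move, 4.7 kcal/mol, is at least twice the gap's, 0.5 kcal/mol; the 1.1 kcal/mol comes from the spread of the gaps' moves and says nothing of the error of the harmonic treatment.

Worked on this pair: a move of 0.3 kcal/mol, within the allowance of 1.1 kcal/mol; the trifluoromethyl member has the lower barrier in electronic energy and in free energy alike: the order holds.

How often such an estimate holds was counted on some computed cases of the class; for further cases it may hold less often.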